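`CO[C:8](C)=[C:6]=O.FC(F)C[CH:1]=[O:7]`

On the left of the arrow, C8 carries a methoxy group and a methyl group; on the right, C1 carries one hydrogen and a methylene that leads on to a carbon with two fluorines: `CO[C:8](C)=[C:6]=O.FC(F)C[CH:1]=[O:7]>>CO[C@@:8]1(C)[C:6](=O)[O:7][C@@H:1]1CC(F)F`. As drawn, from left to right, this step is a [2+2] cycloaddition of a ketene with a carbonyl compound to a beta-lactone.

The left molecule is the ketene. Besides its methoxy oxygen and its methyl carbon, C8 has a double bond to C6. C6 stands between C8 and a terminal oxygen, with a double bond to each, and it carries no other substituent. The right molecule is the aldehyde. C1 is its carbonyl carbon, double-bonded to O7, and the hydrogen on C1 stays there. The fluorines are two carbons away from C1: the methylene is attached to C1, and the carbon with the two fluorines is attached to the methylene. Neither fluorine is on a reacting atom. The reacting atoms are C8, C6, O7 and C1.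

Two bonds form. C8-C1 joins the substituted ketene carbon to the aldehyde carbon, and C6-O7 joins the central ketene carbon to the aldehyde oxygen. C8-C6 drops to a single bond, and C1-O7 drops to a single bond. The unlabelled oxygen on C6 stays double-bonded to it.

New in the product is a four-membered ring of three carbons and one oxygen. It is a lactone, with C6 as its carbonyl carbon and O7 as its ring oxygen. C8 and C1 are now both stereocentres, each drawn with a defined configuration: C8 bears methoxy, methyl, C1 and C6, and C1 bears hydrogen, the fluorinated chain, C8 and O7.

B3LYP-D3(BJ)/def2-SVP, gas phase, for energies, geometries and harmonic frequencies alike; in this class two molecules meet at the saddle point, and both barriers count from the separated molecules. The energy that vibrations keep at absolute zero, the zero-point energy, differs between starting point and saddle point: that difference is added. The barrier goes from 9.2 kcal/mol in electronic energy to 11.1 kcal/mol with zero-point energy: by +1.9 kcal/mol. Over 380 counted reactions of the class: a median of +1.6 kcal/mol, +1.2 kcal/mol to +1.9 kcal/mol for four in five. A margin of 0.4 kcal/mol around the electronic barrier plus 1.6 kcal/mol took in at least four in five of these reactions: keep it for a further reaction. Here: 9.2 kcal/mol plus 1.6 kcal/mol makes 10.8 kcal/mol, against 11.1 kcal/mol computed: 0.3 kcal/mol apart, inside the margin.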